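I start at the reactant end of the path, with the molecule as drawn. The step on the page is this: `C[C@H]1[C@H](C=O)[C@:1]2(C)[N:3]=[N:6][C@H:4]1[N:5]=[N:8]2>>C[C@H]1[C@H](C=O)[C:1](C)=[N:3][N:6]=[CH:4]1.[N:5]#[N:8]`. The step drawn here, read from left to right, is a retro-Diels-Alder loss of dinitrogen from the bicyclic adduct of an azine and an alkene.

I read the left side atom by atom. C1 and C4 are the two bridgeheads. Three bridges join them, each of two atoms. One bridge is N3 and N6, doubly bonded to each other, with N3 on C1 and N6 on C4. The second bridge is N8 and N5, also doubly bonded, with N8 on C1 and N5 on C4. The third bridge is two carbons. The carbon next to C1 carries the aldehyde group, and the carbon next to C4 carries a methyl group. C1 has a methyl group of its own, and C4 has a hydrogen.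

Now the right side: `C[C:1]1=[N:3][N:6]=[CH:4][C@@H](C)[C@@H]1C=O` and `[N:5]#[N:8]`. The second species is dinitrogen, built from N5 and N8. The first holds C1, N3, N6, C4 and the two carbons of the third bridge. That makes one ring of six atoms.

I list what must change. C1-N8 breaks. N5-C4 breaks. Those are the two bonds that break, and both tie the departing nitrogens to the bridgeheads. C1-N3 rises to a double bond. C4-N6 rises to a double bond. N6-N3 drops to a single bond. N8-N5 is drawn double on the left and triple on the right. The third bridge and its groups stay as drawn on both sides. That settles the bookkeeping.

I will track the breaking bonds by their orders as well as their lengths. Bond orders are Wiberg bond orders in the IAO basis. Four things are open. Where on the path does the transition state lie? How high is it? How do the two breaking bonds stand against each other there? Do they go as a pair, or one after the other? For the heights I fix the convention now. Energies are given in electronic energy at B3LYP-D3(BJ)/def2-SVP in the gas phase, unless something else is named, and a barrier is counted from the minimum at the reactant end of the path.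

I take the position of the saddle point. The transition state comes at 30% of the stretch of the path in which the bonds change. I look there at the two bonds that break, and at the energy. 30% into the stretch of the path in which the bonds change, the electronic energy at B3LYP-D3(BJ)/def2-SVP in the gas phase stands at 9.5 kcal/mol above the minimum at the reactant end of the path; C1-N8 is 1.84 Å long (bond order 0.54), N5-C4 is 1.79 Å long (0.59).

How high is the climb, then? The calculation finds a barrier in electronic energy above the minimum at the reactant end of the path at B3LYP-D3(BJ)/def2-SVP in the gas phase that comes to 9.5 kcal/mol. Right beside it stands a barrier in electronic energy above the minimum at the reactant end of the path at ωB97M-V/def2-TZVP//B3LYP-D3(BJ)/def2-SVP in the gas phase that comes to 12.5 kcal/mol.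

How do I class that saddle point? Judged by how far the bond changes have come, the transition state is central. And how do the two breaking bonds stand against each other at it? C1-N8 and N5-C4 are about equally far along at the transition state.

Now the whole stretch. Do they go as a pair? C1-N8 reaches half of its change at 34% of the stretch of the path in which the bonds change. N5-C4 reaches half of its change at 36% of that stretch. I commit to the shape of the path. Along the path the bonds change in one stage.

I follow the same two bonds onward, and the energy with them, to the close of the stretch. 99% into the stretch of the path in which the bonds change, the electronic energy at B3LYP-D3(BJ)/def2-SVP in the gas phase stands at 19.8 kcal/mol below the minimum at the reactant end of the path; C1-N8 is 2.45 Å long (bond order 0.05), N5-C4 is 2.49 Å long (0.05).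

The point at 99% of that stretch is not the path's end: its energy stands 15.5 kcal/mol above the minimum at the product end of the path. The calculation gives a -35.3 kcal/mol reaction energy in electronic energy between the minima at the two ends of the path at B3LYP-D3(BJ)/def2-SVP in the gas phase.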